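Take this step, `C[O:1][CH:3](N)/[N:8]=[CH:5]\C>>C[O:1][CH:5](C)/[N:8]=[CH:3]/N`: how far does its barrier move between two kinds of calculation, and what should I allow for on a next step of the same class?

Start with the bonds that have to be made and broken: C5-O1 has to be made, and C3-O1 has to be broken. What is called its class here: steps of two public data sets, computed anew, whose bonds form, break and change in order between the same elements and in the same pattern as this one's.

Now read the reactant atom by atom. It is an imine, with a double bond between C5 and N8. C5 carries a hydrogen and a methyl group. N8 has one other neighbour, C3, joined to it by a single bond. C3 is a saturated carbon with four different neighbours: a hydrogen, an amino group, N8 and O1. O1 bears a methyl group, and this gives C3 a methoxy group.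

Both carbons of the step are bonded to N8, and the step carries the methoxy group from C3 to C5 across that nitrogen. Reactant and product are isomers: nothing joins the molecule and nothing leaves it. The methyl group on O1, the amino group on C3 and the methyl group on C5 keep their places as drawn, and C3 and C5 each keep their hydrogen. At the saddle point the reacting atoms O1, C3, N8 and C5 form a ring of four atoms.

In the product, C5-O1 is the new bond, C3-O1 is lost, C5-N8 drops to a single bond and C3-N8 rises to a double bond. C5 now bears the methoxy group along with its methyl group and hydrogen, and C3 is the central carbon of an amidine, bearing the amino group and a hydrogen.

On geometries from B3LYP-D3(BJ)/def2-SVP throughout: electronic energies in the gas phase, with barriers from the minimum at the reactant end of the path. The barrier of this step: 52.6 kcal/mol at M06-2X/def2-TZVP; 48.9 kcal/mol at ωB97M-V/def2-TZVP; the move, -3.7 kcal/mol. Over 72 steps of the class, computed alike, that change has a median of -3.7 kcal/mol; its middle eight tenths run from -4.5 kcal/mol to -2.5 kcal/mol: this step lies inside that span. A next step of this class computed alike: its barrier at M06-2X/def2-TZVP plus the class's median, give or take 1.2 kcal/mol, is what to expect at ωB97M-V/def2-TZVP: it held in eight of ten or more of these steps. On this step itself 52.6 kcal/mol with the median added gives 48.9 kcal/mol, 0.0 kcal/mol from the 48.9 kcal/mol at ωB97M-V/def2-TZVP: within that allowance; with nothing added the two barriers lie 3.7 kcal/mol apart; this step is itself among the 72 steps counted.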